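Look at what sits around the ring in `CC(C)[C:8]1=[CH:9][C:3](=O)[C@H:7]1C>>CC(C)/[C:8]([CH:9]=[C:3]=O)=[CH:7]\C`: C7 carries a methyl group and a hydrogen, C8 carries an isopropyl group, C9 carries one hydrogen, and C3 is the carbonyl carbon of a ring of four carbons. As drawn, C3-C7 breaks, C3-C9 rises to a double bond, C8-C7 rises to a double bond, and C9-C8 drops to a single bond. So C3 ends as the central carbon of a ketene, still bearing its oxygen. As drawn, from left to right, this step is an electrocyclic ring opening of a cyclobutenone to a vinylketene.

How high should this climb be, from the structures alone? The forecaster reasoned that giving up the four-membered ring would ease the cleavage of C3-C7. It thought that considerable reorganization would still be needed before the ketene forms. The forecaster assumed that the alkyl substitution would keep the barrier somewhat down.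

And the open form? Extended conjugation should favour it, and the loss of the ring should favour it too. The forecaster argued that a ketene carbonyl would be intrinsically less stabilized than a ketone carbonyl. The forecaster concluded that these effects would nearly cancel and that the vinylketene would sit slightly above the closed ring.

What follows is electronic energy at ωB97M-V/def2-TZVP on geometries from B3LYP-D3(BJ)/def2-SVP in the gas phase wherever nothing else is named, with each barrier counted from the reactant at its lowest located minimum. Going from the reactant to the saddle point, we find a barrier of 28.6 kcal/mol in electronic energy above the reactant at its lowest located minimum at ωB97M-V/def2-TZVP//B3LYP-D3(BJ)/def2-SVP in the gas phase. As to the height of that climb, the blind forecast of 28.0 kcal/mol for the barrier in electronic energy above the reactant at its lowest located minimum at ωB97M-V/def2-TZVP//B3LYP-D3(BJ)/def2-SVP in the gas phase lies 0.6 kcal/mol under the calculated value and counts as a hit.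

Now, what do we mean by the barrier? One saddle point carries several numbers, one for each kind of energy, so let us walk through them. With zero-point energy included, we write down a barrier of 26.7 kcal/mol in electronic energy with zero-point energy above the reactant at its lowest located minimum at ωB97M-V/def2-TZVP//B3LYP-D3(BJ)/def2-SVP in the gas phase.

The enthalpy of activation is the difference in enthalpy between the saddle point and the reactant, with the thermal energy of vibration, rotation and translation included. On the board that entry is a barrier of 26.9 kcal/mol in enthalpy above the reactant at its lowest located minimum at ωB97M-V/def2-TZVP//B3LYP-D3(BJ)/def2-SVP in the gas phase.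

Free energy comes next, and we start with a barrier of 26.2 kcal/mol in free energy (harmonic, 1 atm) above the reactant at its lowest located minimum at ωB97M-V/def2-TZVP//B3LYP-D3(BJ)/def2-SVP in the gas phase. Changing the standard state brings us to a barrier of 26.2 kcal/mol in free energy (harmonic, 1 M) above the reactant at its lowest located minimum at ωB97M-V/def2-TZVP//B3LYP-D3(BJ)/def2-SVP in the gas phase. Treating the low modes differently, we arrive at a barrier of 26.4 kcal/mol in free energy (low modes after Grimme, 1 atm) above the reactant at its lowest located minimum at ωB97M-V/def2-TZVP//B3LYP-D3(BJ)/def2-SVP in the gas phase. The standard state changes once more in a barrier of 26.4 kcal/mol in free energy (low modes after Grimme, 1 M) above the reactant at its lowest located minimum at ωB97M-V/def2-TZVP//B3LYP-D3(BJ)/def2-SVP in the gas phase.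

Where does the count begin? The path has a minimum of its own at the reactant end, and from there we read a barrier of 28.6 kcal/mol in electronic energy above the minimum at the reactant end of the path at ωB97M-V/def2-TZVP//B3LYP-D3(BJ)/def2-SVP in the gas phase.

Where does the step lead? The path ends with a reaction energy in electronic energy between the minima at the two ends of the path at ωB97M-V/def2-TZVP//B3LYP-D3(BJ)/def2-SVP in the gas phase that comes to 3.0 kcal/mol. The geometry method alone gives a reaction energy in electronic energy between the minima at the two ends of the path at B3LYP-D3(BJ)/def2-SVP in the gas phase that comes to 0.9 kcal/mol. The relaxed molecules give a reaction energy in electronic energy between the separate, relaxed molecules of the two sides at ωB97M-V/def2-TZVP//B3LYP-D3(BJ)/def2-SVP in the gas phase that comes to 2.5 kcal/mol. The blind forecast of 3.0 kcal/mol for the reaction energy in electronic energy between the separate, relaxed molecules of the two sides at ωB97M-V/def2-TZVP//B3LYP-D3(BJ)/def2-SVP in the gas phase lies 0.5 kcal/mol over the calculated value and counts as a hit.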